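Drawn as `C[C:5]#[N+:6][N-:3][C:7](c1c(F)c(F)c(F)c(F)c1F)=[O:8]>>C[c:5]1[n:6][n:3][c:7](-c2c(F)c(F)c(F)c(F)c2F)[o:8]1`, the step starts from an open chain. A methyl group sits on C5, and C5 is joined by a formal triple bond to N6, which carries the positive charge. N3, bonded to N6, carries the negative charge and bears the acyl carbon C7. That carbon holds the oxygen O8 as a carbonyl group, and it also holds a pentafluorophenyl ring. The step drawn here, read from left to right, is a ring closure of an N-acyl nitrile imine to a 1,3,4-oxadiazole. The one bond drawn as new is C5-O8. The product holds a five-membered ring made of two carbons, two nitrogens and one oxygen.

How high is the climb to that closure? And how far does the quoted figure move when the kind of energy, the level or the medium is changed? Unless something else is named, an energy here is an electronic energy at ωB97M-V/def2-TZVP on geometries from B3LYP-D3(BJ)/def2-SVP in the gas phase, and a barrier is counted from the minimum at the reactant end of the path. For the closure of C5-O8 the calculation finds a barrier in electronic energy above the minimum at the reactant end of the path at ωB97M-V/def2-TZVP//B3LYP-D3(BJ)/def2-SVP in the gas phase that comes to 5.4 kcal/mol.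

Bare electronic energy is the first of several kinds of energy that can be quoted for one saddle point. Zero-point energy comes in next, with a barrier in electronic energy with zero-point energy above the minimum at the reactant end of the path at ωB97M-V/def2-TZVP//B3LYP-D3(BJ)/def2-SVP in the gas phase that comes to 4.9 kcal/mol. The enthalpy of activation is the difference in enthalpy between the transition state and the reactant, the heat taken up on reaching the saddle point at constant pressure. For this step the calculation arrives at a barrier in enthalpy above the minimum at the reactant end of the path at ωB97M-V/def2-TZVP//B3LYP-D3(BJ)/def2-SVP in the gas phase that comes to 4.3 kcal/mol. Free energy comes next, with a barrier in free energy (harmonic, 1 atm) above the minimum at the reactant end of the path at ωB97M-V/def2-TZVP//B3LYP-D3(BJ)/def2-SVP in the gas phase that comes to 5.9 kcal/mol. The treatment of the low modes is the following switch, and it brings a barrier in free energy (low modes after Grimme, 1 atm) above the minimum at the reactant end of the path at ωB97M-V/def2-TZVP//B3LYP-D3(BJ)/def2-SVP in the gas phase that comes to 5.6 kcal/mol. The standard state is the last switch, which yields a barrier in free energy (harmonic, 1 M) above the minimum at the reactant end of the path at ωB97M-V/def2-TZVP//B3LYP-D3(BJ)/def2-SVP in the gas phase that comes to 5.9 kcal/mol and a barrier in free energy (low modes after Grimme, 1 M) above the minimum at the reactant end of the path at ωB97M-V/def2-TZVP//B3LYP-D3(BJ)/def2-SVP in the gas phase that comes to 5.6 kcal/mol.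

What becomes of the barrier when the geometries stay as they are and the electronic method is exchanged? Keeping the structures of the saddle point and of the minima on both sides as B3LYP-D3(BJ)/def2-SVP gave them, the barrier in electronic energy above the minimum at the reactant end of the path in the gas phase is 7.5 kcal/mol at B3LYP-D3(BJ)/def2-SVP, 6.4 kcal/mol at B3LYP/6-31G(d), 7.0 kcal/mol at ωB97X-D/6-311+G(d,p), 7.2 kcal/mol at ωB97X-D/def2-TZVP and 5.4 kcal/mol at ωB97M-V/def2-TZVP.

Two continuum media remain. In the first, going from the gas phase to the SMD (solvation model based on density) continuum model of acetonitrile at B3LYP-D3(BJ)/def2-SVP, in electronic energy, raises the barrier, counted from the minimum at the reactant end of the path, by 1.6 kcal/mol. In the second, going from the gas phase to the SMD (solvation model based on density) continuum model of toluene at B3LYP-D3(BJ)/def2-SVP, in electronic energy, raises the barrier, counted from the minimum at the reactant end of the path, by 1.5 kcal/mol.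

The path ends in a -38.3 kcal/mol reaction energy in electronic energy between the minima at the two ends of the path at ωB97M-V/def2-TZVP//B3LYP-D3(BJ)/def2-SVP in the gas phase. The step also shows a -31.1 kcal/mol reaction energy in electronic energy between the minima at the two ends of the path at B3LYP-D3(BJ)/def2-SVP in the gas phase.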